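The bonds that have to be made and broken are named by the atom labels of the reaction as drawn: `CCC[C:10]1=[C:5](C(=O)OC)[C:3](=[O:4])[C:2](=[O:6])[N:7]1C>>CCC/[C:10]([C:5](C(=O)OC)=[C:3]=[O:4])=[N:7]\C.[C-:2]#[O+:6]`. The step drawn here, read from left to right, is a loss of carbon monoxide from a pyrrole-2,3-dione to an imidoylketene.

Two bonds have to be broken, N7-C2 and C2-C3, and no pair of atoms that stands apart in the reactant is joined in the products. The remaining changes are changes of order between atoms already bonded. The reactant is a five-membered ring of N7, C2, C3, C5 and C10. N7 bears a methyl group and is bonded to the ring carbons C2 and C10. C2 carries the carbonyl oxygen O6 and C3 carries the carbonyl oxygen O4, so the two carbonyl carbons stand side by side in the ring. C10 bears a propyl chain and C5 bears the methyl ester group, and these two carbons share the ring's carbon-carbon double bond.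

With N7-C2 and C2-C3 broken, the ring is open, and C2 departs with O6 as carbon monoxide, in which C2-O6 rises to a triple bond. In the open-chain product N7-C10 rises to a double bond, giving an imine with the propyl chain on C10 and the methyl group on N7. C3-C5 rises to a double bond, and C3, bonded to C5 and O4 alone, is the central carbon of the ketene unit. C5-C10 drops to a single bond, and C5 keeps the ester group and links the ketene unit to the imine carbon C10.

On geometries from B3LYP-D3(BJ)/def2-SVP throughout: electronic energies in the gas phase, with barriers from the reactant at its lowest located minimum. This step's barrier is 48.4 kcal/mol at B3LYP-D3(BJ)/def2-SVP and 45.1 kcal/mol at ωB97M-V/def2-TZVP: it moves by -3.3 kcal/mol. In its class, 125 steps computed alike, the same change comes to -2.7 kcal/mol in the median and to between -3.6 kcal/mol and -1.7 kcal/mol in eight of ten: this step lies inside that span. In eight of ten or more of these steps the class's median, added to the barrier at B3LYP-D3(BJ)/def2-SVP, gave the barrier at ωB97M-V/def2-TZVP to within 1.0 kcal/mol: on a next step of the class computed alike allow for that much. For this step too the sum came within the allowance: 45.7 kcal/mol, 0.6 kcal/mol from its barrier at ωB97M-V/def2-TZVP; without the median added the miss is 3.3 kcal/mol; this step is one of the 125 steps counted.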